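How high is the barrier of the step `CC(C)(C)[N:4]=[N+:9]=[N-:5].C[C:3]#[CH:6]>>CC(C)(C)[n:4]1[n:9][n:5][c:3](C)[cH:6]1`, and how does the quoted number change with the level of theory?

Start from the structures. In the azide `CC(C)(C)[N:4]=[N+:9]=[N-:5]` a tert-butyl group sits on N4, which is bonded to N9, and N9 is bonded to the terminal N5. In the alkyne `[CH:6]#[C:3]C` a methyl group sits on C3, while C6 carries a hydrogen. Two bonds form: N4-C6 and N5-C3. The product `C[c:3]1[cH:6][n:4](C(C)(C)C)[n:9][n:5]1` holds a ring of five atoms, with the tert-butyl group on N4 and the methyl group on C3. As drawn, from left to right, this step is a 1,3-dipolar cycloaddition of an azide to an alkyne.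

The forecaster judged both partners electronically plain. The forecaster thought the methyl group would raise the occupied orbitals of the alkyne only mildly. It reasoned that the orbital gap between the partners would stay large. It expected the azide and the alkyne to pay deformation energy before bonding develops. The forecaster reasoned that one weak pi bond of the azide and one pi bond of the alkyne would be traded for two strong carbon-nitrogen sigma bonds and an aromatic ring. It expected the reaction to run strongly downhill.

The height of the barrier needs a convention. Unless something else is named, barriers are counted from the separated molecules and given in electronic energy, in the gas phase, at ωB97M-V/def2-TZVP//B3LYP-D3(BJ)/def2-SVP. The calculation arrives at a 21.1 kcal/mol barrier above the separated molecules, in electronic energy at ωB97M-V/def2-TZVP//B3LYP-D3(BJ)/def2-SVP in the gas phase. The blind forecast of 26.0 kcal/mol for the barrier in electronic energy above the separated molecules at ωB97M-V/def2-TZVP//B3LYP-D3(BJ)/def2-SVP in the gas phase turned out 4.9 kcal/mol too high.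

Next comes the level of theory. On the geometries optimised at B3LYP-D3(BJ)/def2-SVP, the saddle point's and those of the minima on both sides, the barrier in electronic energy above the separated molecules in the gas phase comes to 15.7 kcal/mol at B3LYP-D3(BJ)/def2-SVP, 21.3 kcal/mol at M06-2X/6-311+G(d,p), 19.4 kcal/mol at M06-2X/6-31G(d), 15.5 kcal/mol at PBE0-D3(BJ)/def2-SVP and 21.1 kcal/mol at ωB97M-V/def2-TZVP. Three shifts belong here. With B3LYP-D3(BJ)/def2-SVP as the reference, M06-2X/6-311+G(d,p)//B3LYP-D3(BJ)/def2-SVP gives a barrier, counted from the separated molecules, that is 5.6 kcal/mol higher, in electronic energy in the gas phase. The second pairing comes next: with B3LYP-D3(BJ)/def2-SVP as the reference, M06-2X/6-31G(d)//B3LYP-D3(BJ)/def2-SVP gives a barrier, counted from the separated molecules, that is 3.7 kcal/mol higher, in electronic energy in the gas phase. Last stands the third pairing: with B3LYP-D3(BJ)/def2-SVP as the reference, PBE0-D3(BJ)/def2-SVP//B3LYP-D3(BJ)/def2-SVP moves the barrier, counted from the separated molecules, by no more than 0.2 kcal/mol, in electronic energy in the gas phase: the two values count as about the same.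

What remains is where the step leads. The step has a reaction energy of -69.9 kcal/mol between the minima at the two ends of the path, in electronic energy at ωB97M-V/def2-TZVP//B3LYP-D3(BJ)/def2-SVP in the gas phase. The same step has a reaction energy of -68.3 kcal/mol between the minima at the two ends of the path, in electronic energy at B3LYP-D3(BJ)/def2-SVP in the gas phase. It also has a reaction energy of -73.0 kcal/mol between the separate, relaxed molecules of the two sides, in electronic energy at ωB97M-V/def2-TZVP//B3LYP-D3(BJ)/def2-SVP in the gas phase. The blind forecast of -62.0 kcal/mol for the reaction energy in electronic energy between the separate, relaxed molecules of the two sides at ωB97M-V/def2-TZVP//B3LYP-D3(BJ)/def2-SVP in the gas phase turned out 11.0 kcal/mol too high.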